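Notes for later, structures first: `C=CS(=O)(=O)[C@H]1C[C@@](CCC(=O)OC)(C(=O)OC)[N@@H+:1]([C@:4](Oc2ccccc2)(OC(C)(C)C)[O-:6])[C@H]1c1cccnc1.[nH:9]1[c:11](cccc1)=[O:7]>>[OH:6][C@:4]([N:1]1[C@](C(=O)OC)(C[C@H](S(=O)(=O)C=C)[C@@H]1c1cnccc1)CCC(OC)=O)(OC(C)(C)C)Oc1ccccc1.c1cc[n:9][c:11](c1)[OH:7]`.

The forecaster thought of a double relay on first sight of these structures. The forecaster pictured the pyridone as a shuttle with two working ends.

What the drawing gives: two bonds form, O6-H9 and H1-O7, and two bonds break, N1-H1 and N9-H9. In the substrate, N1 sits in a five-membered ring, carries H1 and bears a plus charge. C4 is attached to N1, to O6 with its minus charge, to a phenoxy group and to a tert-butoxy group. The pyridone holds H9 on N9 and has O7 on C11. On the right of the arrow, O6 carries the former H9, and the pyridine ring carries the former H1 on O7.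

The forecaster reasoned that separated charge on neighbouring positions would be poorly stabilised in the gas phase. The substrate should therefore be a high-lying, shallow minimum. The forecaster judged the oxyanion to be a strong base, though the two flanking oxygens should temper it somewhat. The forecaster reasoned that the ammonium would be a strong acid, made stronger by the nearby ester and sulfonyl groups. The forecaster expected both transfers to be strongly driven, and it thought the pyridone tautomerisation would cost only a little. Strong contacts between the partners should pre-stretch both breaking bonds. From these points the forecaster inferred a figure for the barrier.

For the transition state the forecaster pictured H9 close to the centre between N9 and O6. The oxyanion should pull hard on H9, and the N9-H9 bond should be considerably stretched in the reactants. The forecaster expected O6-H9 to be slightly longer than N9-H9, because the barrier would be reached with the proton somewhat nearer N9.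

Now the calculation.

The change drawn is a proton relay by way of 2-pyridone which converts a zwitterionic tetrahedral adduct into the neutral form.

The origin of both geometries and energies is OrbMol v2, which is a neural network potential.

Conventions for these notes: the measure is gas-phase electronic energy, from the minimum on the reactant side; at the reactant end the molecules lie together as one complex.

For the step as a whole the calculation finds a reaction energy of -5.8 kcal/mol, between the path's two minima, the products staying together as one complex. The height of the step comes out as a 5.9 kcal/mol barrier. The blind guess of 3.0 kcal/mol for the barrier ended up 2.9 kcal/mol too low. The barrier starts from a single conformer and arrangement of the partners, and a lower one may exist.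

Now the bonds, one hydrogen at a time, with H1 up for study here and H9 kept for the close of these notes. The Wiberg bond orders were taken from GFN2-xTB.

On the nitrogen side, H1 shows N1-H1 measuring 1.04 Å at the path's start and N1-H1 measuring 1.15 Å at the transition state. On the pyridone oxygen, H1 shows H1-O7 measuring 1.40 Å at the transition state and H1-O7 measuring 0.99 Å at the product end of the path. The bond orders around H1 are N1-H1 with a bond order of 0.61 at the saddle point and H1-O7 with a bond order of 0.27.

Around C4 the saddle point has C4-O6 with a bond order of 1.10 and N1-C4 with a bond order of 0.82. In the pyridone ring the picture has O7-C11 with a bond order of 1.33.

Now H9, which carries N9-H9 with a bond order of 0.28 and O6-H9 with a bond order of 0.58.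

On the nitrogen side, H9 shows N9-H9 at 1.05 Å at the start of the path and N9-H9 measuring 1.43 Å at the transition state. The forecast of 1.22 Å for N9-H9 proved 0.21 Å too short.

On the oxygen side, H9 shows O6-H9 of length 1.00 Å in the path's last minimum and O6-H9 measuring 1.10 Å at the saddle point. The guess of 1.27 Å for O6-H9 was 0.17 Å too long. The potential imitates ωB97M-V in def2-TZVPD. A correction fitted to DFT on similar steps lowered the energy of the saddle point by three tenths of a kcal/mol. Zero-point energy is left out of the electronic energies, and a hydrogen moves in this step. A hydrogen bond that is not drawn joins the former H1 to a bridging oxygen of the substrate at the end.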